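Cyclobutyl member: `C[N+:4]([CH-:6][C:1](C1CCC1)=[CH2:3])=[CH2:5]>>C[N:4]1[CH:6]=[C:1](C2CCC2)[CH2:3][CH2:5]1`

Acetoxy member: `CC(=O)O[C:1](=[CH2:3])[CH-:6][N+:4](C)=[CH2:5]>>CC(=O)O[C:1]1=[CH:6][N:4](C)[CH2:5][CH2:3]1`

The two reactions shown share their class: either one, taken from left to right as drawn, is a 1,5-electrocyclisation of a C-vinyl azomethine ylide.

Same in both reactions: one labelled chain of five atoms, C3, C1, C6, N4, C5. On the left-hand side, C3 is a methylene end double-bonded to C1, C1 is singly bonded to C6, C6 is singly bonded to N4, and N4 is double-bonded to the second methylene end, C5. Formal charges: plus on N4, minus on C6, so each left-hand side is an overall neutral ylide. Each right-hand side is a five-membered ring with one ring nitrogen and no formal charges. Bond changes, for both: C5-C3 forms and closes the ring, C6-C1 rises to a double bond, C1-C3 drops to a single bond, and N4-C5 drops to a single bond. The one thing changed from member to member is the group on C1. In the cyclobutyl member it is a cyclobutyl ring, joined through a ring carbon; in the acetoxy member it is an acetoxy group, joined through its ester oxygen. On both sides that group stands directly on an atom whose bonds change: C1 is an end of C1-C3 and of C6-C1. C1 is also the neighbour of C3, an end of the new bond.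

Neither the kind of energy nor the level changes: each number is an electronic reaction energy at B3LYP-D3(BJ)/def2-SVP; two reaction energies within 1.0 kcal/mol of each other are too close to call; otherwise the more negative one is named as the lower; a reaction energy is, for both members, the difference between the reactant and the product, each at its lowest located minimum, left-hand side subtracted from right-hand side; the same structures, those optimised in the gas phase, are used in both media.

In the gas phase the cyclobutyl member shows a reaction energy of -39.6 kcal/mol, the acetoxy member one of -37.2 kcal/mol; the difference comes to 2.4 kcal/mol, and the lower value belongs to the cyclobutyl member.

The reaction energies in a conductor-like polarizable continuum model of acetonitrile are -37.5 kcal/mol (the cyclobutyl member) and -34.6 kcal/mol (the acetoxy member); the two differ by 2.9 kcal/mol, with the cyclobutyl member the lower.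

On paper, the acetoxy member's reaction forwards and the cyclobutyl member's backwards add up to an exchange, whose energy is the acetoxy member's reaction energy less the cyclobutyl member's.

On going from the gas phase to the conductor-like model of acetonitrile the reaction energy of the cyclobutyl member shifts by +2.1 kcal/mol, the one of the acetoxy member by +2.6 kcal/mol; the difference reads +2.4 kcal/mol in the gas phase and +2.9 kcal/mol in the conductor-like model of acetonitrile and so changes by 0.5 kcal/mol.

In this class, where 122 pairs of 78 reactions are counted, by size, reaction energies shift by 1.8 kcal/mol in the median and differences change by 0.7 kcal/mol; eight in ten differences change by no more than 1.5 kcal/mol; for the 107 pairs that can be ranked in the gas phase, the ranking in the conductor-like model of acetonitrile is the same in 93, reversed in 1 and too close to call in 13; this pair was itself counted.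

Looking ahead to the next pair of this class, the difference in the conductor-like model of acetonitrile can be put equal to the one in the gas phase, a rule that is off by 1.5 kcal/mol or less eight times out of ten; the ranking is kept in 93 of 107 ranked pairs; the 0.7 kcal/mol of a difference compares with 1.8 kcal/mol for a reaction energy on its own: at least double; the counts compare one setting with the other and give no verdict on the continuum model.

In this pair the difference changes by 0.5 kcal/mol, within the rule's 1.5 kcal/mol; and the cyclobutyl member keeps the lower reaction energy from the gas phase to the conductor-like model of acetonitrile.

How often such an estimate holds was counted on some computed cases of the class; for further cases it may hold less often.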